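In `C=[C:7](/[N:1]=[N:8]/C)[C:4](C)=O>>C=[C-:7]/[N+:1](=[N:8]/C)[C:4](C)=O`, C4-N1 has to be made and C4-C7 broken: how high is the barrier of this step, and what does the kind of calculation do to that number?

A class here gathers steps in which the same bonds change; in this step a carbon-nitrogen bond forms and a carbon-carbon bond breaks; its fellow members are steps that start from one molecule, from two public data sets, recomputed here. The sorting looks at the changing bonds and at which of them share an atom, at nothing beyond in the molecule; the members hold up to 10 non-hydrogen atoms.

Let us begin with the reactant, an open-chain azo compound. A double bond joins N1 and N8, and N8 carries a methyl group. N1 is attached to C7, an alkene carbon with a terminal methylene group doubly bonded to it. The third neighbour of C7 is C4, the carbonyl carbon of an acetyl group, and C4 also carries a methyl group and the carbonyl oxygen. C4-C7 is the single bond that ties the acetyl group to the alkene carbon, and it breaks. C4-N1 is the new bond: the acetyl group now stands on N1, one atom along the chain from its old place. C4 now bears N1 in place of C7, beside its methyl group and its oxygen. N1 has three neighbours, C4, C7 and N8, and bears a formal positive charge. C7 now has two neighbours and bears a formal negative charge. These two formal charges sit on adjacent atoms and cancel over the molecule.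

Barriers from the minimum at the reactant end of the path, in electronic energy, in the gas phase, on geometries optimised at B3LYP-D3(BJ)/def2-SVP. The barrier of this step: 60.0 kcal/mol at M06-2X/def2-TZVP; 62.2 kcal/mol at ωB97M-V/def2-TZVP; the move, +2.2 kcal/mol. Among the 297 steps of its class computed alike the median move is -0.6 kcal/mol; between -1.4 kcal/mol and +2.3 kcal/mol lie eight of ten: this step lies inside that span. The class's median move, -0.6 kcal/mol, is smaller than the allowance, so it is the allowance that counts; take the barrier at M06-2X/def2-TZVP of a next step computed alike and add the median of its class; the barrier at ωB97M-V/def2-TZVP should lie within 2.9 kcal/mol of that: eight of ten or more of the counted steps lay inside. For this step the sum of 60.0 kcal/mol and the median is 59.4 kcal/mol; the barrier at ωB97M-V/def2-TZVP is 62.2 kcal/mol, 2.8 kcal/mol away, within the allowance; without the median the distance is 2.2 kcal/mol; for this one step adding the median widens the miss. This step belongs to the 297 steps counted.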